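`CC(C)(C)OC(=O)[CH2:4][C:5](=O)[CH:1]=[N+:9]=[N-:2]`

The diazo group sits on C1, which also carries one hydrogen and is bonded to the ketone carbon C5. On the other side of C5 stands C4, a methylene carbon that bears the tert-butyl ester group. N9 is the nitrogen bonded to C1, and N2 is the terminal nitrogen. The whole change is `CC(C)(C)OC(=O)[CH2:4][C:5](=O)[CH:1]=[N+:9]=[N-:2]>>CC(C)(C)OC(=O)[CH2:4][CH:1]=[C:5]=O.[N:9]#[N:2]`.

Setting the two sides of the drawing against each other shows what has to happen. On the product side C4 is bonded to C1 and no longer to C5, and N9 and N2 have left as a molecule of nitrogen. So the C4-C1 bond forms, C4-C5 breaks and C1-N9 breaks, while N9-N2 goes from a double to a triple bond. C5-C1 gains double-bond character. It is drawn single in the reactant and double in the product, where C5 keeps its oxygen. The ester group stays attached to C4 and travels with it from C5 to C1.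

Where do the reacting atoms stand part of the way up the path? Three distances carry the story: C1-N9, C4-C5 and C4-C1. The level is B3LYP-D3(BJ)/def2-SVP in the gas phase and the energies are given in electronic energy, unless something else is named; a barrier is counted from the minimum at the reactant end of the path. Charges are IAO charges and bond orders are Wiberg bond orders in the IAO basis. The place to look on the way up is the bond between C1 and the diazo nitrogen, and at 24% of the stretch of the path in which the bonds change the electronic energy at B3LYP-D3(BJ)/def2-SVP in the gas phase is 42.4 kcal/mol above the minimum at the reactant end of the path, with C4-C1 at 2.35 Å (bond order 0.07), C4-C5 at 1.57 Å (0.86), C1-N9 at 1.92 Å (0.51).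

Where on this stretch does the transition state lie? The transition state lies at 40% of the stretch of the path in which the bonds change, and judged by how far the bond changes have come, the transition state is central. The path has a single stage.

How high is that saddle point? The calculation finds a barrier of 45.1 kcal/mol in electronic energy above the minimum at the reactant end of the path at B3LYP-D3(BJ)/def2-SVP in the gas phase. Beside it stands a barrier of 34.3 kcal/mol in electronic energy above the minimum at the reactant end of the path at ωB97M-V/def2-TZVP//B3LYP-D3(BJ)/def2-SVP in the gas phase.

Which bond has come further at the transition state, the one to nitrogen or those at C4? C1-N9 is further along than C4-C1 at the transition state, and C1-N9 is further along than C4-C5 at the transition state.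

On the product side of the transition state the eye moves to C4, the atom that stands between C5 and C1, and at 51% of the stretch of the path in which the bonds change the electronic energy at B3LYP-D3(BJ)/def2-SVP in the gas phase is 43.6 kcal/mol above the minimum at the reactant end of the path, with C4-C1 at 2.09 Å (bond order 0.32), C4-C5 at 1.69 Å (0.63), C1-N9 at 2.37 Å (0.10).

Do the bonds change together or one after the other? The comparison starts at the bond to nitrogen, where C1-N9 is half changed at 18% of the stretch of the path in which the bonds change. Each of the two bonds at C4 then stands against it. Along the path C4-C1 lags behind C1-N9, and along the path C1-N9 changes before C4-C5.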